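The forecaster began from the drawn step: `CS[C:7](=[S:1])[O:6][CH2:3][CH2:5]F>>CS[C:7]([SH:1])=[O:6].F[CH:5]=[CH2:3]`.

As drawn, from left to right, this step is a Chugaev elimination.

What do the structures offer? C7 carries S1, O6 and a sulfur bound to a methyl group. O6 leads on to C3, and C3 to C5, which bears the fluorine and H5. As drawn, H5-S1 forms, while H5-C5 and C3-O6 break. O6-C7 rises to a double bond, C7-S1 drops to a single bond and C5-C3 rises to a double bond.

How would these changes be expected to run? The forecaster pictured one cyclic motion with S1 reaching back to H5 and C3-O6 stretching. The forecaster expected no charged intermediate.

What height would such a motion need? The forecaster expected the new carbonyl to act as a strong sink. It argued that the fluorine on C5 would make H5 somewhat more acidic and help the hydrogen transfer. It reasoned that the same fluorine would disfavour positive character on C3 during the loosening of C3-O6. It thought that a fluorine on the new double bond would bring no special stabilisation. The forecaster concluded that these effects would roughly cancel. It expected a barrier close to that of the same ester without fluorine.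

What would the saddle point look like? The forecaster reasoned that C3-O6 would be stretched beyond a normal single bond. It expected a milder extension of H5-C5 with H5-S1 still long. It judged that all the bond changes would be partly developed without strong bias toward either end. The forecaster concluded that the transition state would be central.

So how high is the climb in the calculation? The level is ωB97M-V/def2-TZVP//B3LYP-D3(BJ)/def2-SVP in the gas phase and the energies are given in free energy (harmonic, 1 atm), unless something else is named; a barrier is counted from the minimum at the reactant end of the path. With the saddle point and the minima on both sides kept as optimised at B3LYP-D3(BJ)/def2-SVP, the barrier in free energy (harmonic, 1 atm) above the minimum at the reactant end of the path in the gas phase comes to 38.5 kcal/mol at B3LYP-D3(BJ)/def2-SVP, 39.5 kcal/mol at B3LYP/6-31G(d), 46.8 kcal/mol at M06-2X/def2-TZVP, 43.0 kcal/mol at ωB97X-D/def2-TZVP and 44.4 kcal/mol at ωB97M-V/def2-TZVP. The blind forecast of 39.0 kcal/mol for the barrier in free energy (harmonic, 1 atm) above the minimum at the reactant end of the path at ωB97M-V/def2-TZVP//B3LYP-D3(BJ)/def2-SVP in the gas phase was 5.4 kcal/mol too low.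

What separates the two ends of the path? The calculation reports a reaction energy of -1.6 kcal/mol in free energy (harmonic, 1 atm) between the minima at the two ends of the path at ωB97M-V/def2-TZVP//B3LYP-D3(BJ)/def2-SVP in the gas phase.

What happens to the carbon-hydrogen bond? The path opens with H5-C5 measuring 1.10 Å at the reactant end of the path, and the saddle point has H5-C5 measuring 1.26 Å at the transition state. The forecast of 1.38 Å for H5-C5 was 0.12 Å too long.

What happens to the carbon-oxygen bond? The path opens with C3-O6 measuring 1.43 Å at the reactant end of the path, and the saddle point has C3-O6 measuring 2.04 Å at the transition state. The forecast of 1.98 Å for C3-O6 was 0.06 Å too short, which counts as a hit.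

And the bond that forms? The optimised saddle point has H5-S1 measuring 1.79 Å, and the path closes with H5-S1 measuring 1.35 Å at the product end of the path.

What kind of saddle point is this? It carries a single imaginary frequency of 721i cm-1. The path runs in one stage.

By bond order is meant the Wiberg bond order in the IAO basis, by charge the IAO charge, at B3LYP-D3(BJ)/def2-SVP. How far has each bond come at the saddle point? H5-S1 has made 36% of its change in bond order at the transition state. H5-C5 has made 40% of its change in bond order. C3-O6 has made 63% of its change in bond order. The three forming and breaking bonds have made 46% of their change in bond order on average. The blind forecast that the transition state would be central holds: the transition state is central.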